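`CC(C)(C)[C:4](=[CH2:8])[CH2:1][O:7][C:6](C(F)(F)F)=[NH:2]`

I start with what is drawn. C4 carries a tert-butyl group and sits between two methylene ends, C1 and C8. C1 is tied to O7. O7 sits on C6, which carries a trifluoromethyl group and a double bond to N2. I trace the six atoms N2, C6, O7, C1, C4 and C8. N2-C8 forms and O7-C1 breaks. C6-O7 rises to a double bond and N2-C6 drops to a single bond. C1-C4 rises to a double bond and C4-C8 drops to a single bond. That takes `[CH2:8]=[C:4]([CH2:1][O:7][C:6](=[NH:2])C(F)(F)F)C(C)(C)C` to `C=C(CNC(=O)C(F)(F)F)C(C)(C)C`, and the reacting atoms form a ring of six atoms in a chair.

What should this cost? The forecaster expected the tert-butyl group on C4 to be largely a spectator. The forecaster reasoned that the trifluoromethyl group should polarize the breaking carbon-oxygen bond, and that this should make the shift easier than in a simple alkyl case. It also expected a real cost, since the bond to oxygen would have to be largely broken. The forecaster reasoned that the alkene part should cancel, since the product would again carry a disubstituted alkene with the same tert-butyl group. It thought the driving force should come from turning the imidate into an amide with a strong carbon-oxygen double bond, and it expected a clearly exothermic step.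

I commit to the ground rules before any number. What follows is electronic energy at ωB97M-V/def2-TZVP on geometries from B3LYP-D3(BJ)/def2-SVP in the gas phase wherever nothing else is named, with each barrier counted from the reactant at its lowest located minimum. The chair saddle point stands at a 36.3 kcal/mol barrier in electronic energy above the reactant at its lowest located minimum at ωB97M-V/def2-TZVP//B3LYP-D3(BJ)/def2-SVP in the gas phase. The blind forecast of 27.0 kcal/mol for the barrier in electronic energy above the reactant at its lowest located minimum at ωB97M-V/def2-TZVP//B3LYP-D3(BJ)/def2-SVP in the gas phase lies 9.3 kcal/mol under the calculated value.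

Now I climb the ladder of energy kinds. The first rung is a 34.8 kcal/mol barrier in electronic energy with zero-point energy above the reactant at its lowest located minimum at ωB97M-V/def2-TZVP//B3LYP-D3(BJ)/def2-SVP in the gas phase. The next rung is a 34.4 kcal/mol barrier in enthalpy above the reactant at its lowest located minimum at ωB97M-V/def2-TZVP//B3LYP-D3(BJ)/def2-SVP in the gas phase. Then I reach a 35.9 kcal/mol barrier in free energy (harmonic, 1 atm) above the reactant at its lowest located minimum at ωB97M-V/def2-TZVP//B3LYP-D3(BJ)/def2-SVP in the gas phase. The treatment of the low modes gives a 35.5 kcal/mol barrier in free energy (low modes after Grimme, 1 atm) above the reactant at its lowest located minimum at ωB97M-V/def2-TZVP//B3LYP-D3(BJ)/def2-SVP in the gas phase.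

The standard state is the reference concentration or pressure at which every species is taken to stand when a free energy is quoted. I switch that reference and get a 35.9 kcal/mol barrier in free energy (harmonic, 1 M) above the reactant at its lowest located minimum at ωB97M-V/def2-TZVP//B3LYP-D3(BJ)/def2-SVP in the gas phase. With the low-mode treatment on top, I get a 35.5 kcal/mol barrier in free energy (low modes after Grimme, 1 M) above the reactant at its lowest located minimum at ωB97M-V/def2-TZVP//B3LYP-D3(BJ)/def2-SVP in the gas phase.

Where does the count start? I take a second zero, and the climb comes out as a 27.9 kcal/mol barrier in electronic energy above the minimum at the reactant end of the path at ωB97M-V/def2-TZVP//B3LYP-D3(BJ)/def2-SVP in the gas phase.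

Last come the two ends of the step. The calculation arrives at a reaction energy in electronic energy between the separate, relaxed molecules of the two sides at ωB97M-V/def2-TZVP//B3LYP-D3(BJ)/def2-SVP in the gas phase that comes to -17.4 kcal/mol. The blind forecast of -17.0 kcal/mol for the reaction energy in electronic energy between the separate, relaxed molecules of the two sides at ωB97M-V/def2-TZVP//B3LYP-D3(BJ)/def2-SVP in the gas phase lies 0.4 kcal/mol over the calculated value and counts as a hit.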